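Which bonds change in `C[C:3]#[N+:5][S-:9].CC(C)N(C)[C:4]#[N:6]>>CC(C)N(C)[c:4]1[s:9][n:5][c:3](C)[n:6]1`, and what correction and what margin belong to the barrier of this step?

As drawn, from left to right, this step is a 1,3-dipolar cycloaddition of a nitrile sulfide to a nitrile.

The bonds to be made are C3-N6 and S9-C4; the bonds that lose order are C3-N5 and N6-C4, and no bond breaks. Two molecules enter, and every atom of both ends up in the one product, with nothing split off.

The nitrile sulfide is built on a chain of three atoms: C3, N5 and S9. C3 carries a methyl group and is triple-bonded to N5, which bears a formal positive charge. N5 is singly bonded to S9, which bears a formal negative charge and has no other neighbour. The two ends of this chain, C3 and S9, are the atoms that take up new bonds, while N5 in the middle takes up none.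

The nitrile is uncharged. Its C4 is triple-bonded to N6, a terminal atom with no other substituent. On its other side, C4 is attached to an amine nitrogen that also carries one methyl group and one isopropyl group. That amine nitrogen has the same three bonds on both sides of the arrow.

The labels fix how the ends pair up: C3 of the nitrile sulfide joins N6 of the nitrile, and S9 joins C4. Carbon thus meets nitrogen at one end of the chain, and sulfur meets carbon at the other.

The product is a neutral molecule with a new five-membered ring of one sulfur, two nitrogens and two carbons. In that ring, C3 bears the methyl group and C4 bears the amine nitrogen, and the formal charges on N5 and S9 are gone.

B3LYP-D3(BJ)/def2-SVP for energies, geometries and harmonic frequencies alike, ideal gases at 298.15 K and 1 atm each; in this class two molecules meet at the saddle point, and barriers count from the separated molecules.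

A Gibbs free energy of activation adds to the electronic barrier the changes in zero-point energy, thermal enthalpy and, times minus the temperature, entropy.

The barrier goes from 3.0 kcal/mol in electronic energy to 14.8 kcal/mol in free energy: by +11.8 kcal/mol.

Two molecules become one unit at the saddle point, so free motion turns into vibration: the entropy term alone comes to +11.1 kcal/mol.

Over 30 counted reactions of the class: a median of +12.6 kcal/mol, +11.7 kcal/mol to +13.9 kcal/mol for four in five; here it lies inside that range.

Adding 12.6 kcal/mol to the electronic barrier of each of these reactions gave the one in free energy to within 1.3 kcal/mol in at least four cases in five: the margin to keep.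

For this reaction the sum is 15.6 kcal/mol, the computed barrier 14.8 kcal/mol: a gap of 0.8 kcal/mol, inside the margin.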